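`Clc1ccc([C:9]#[N+:2][S-:7])cc1.O=C[CH:6]=[CH2:3]`

C9-C3 and S7-C6 are the bonds you have to make here, and the drawing puts them in front of you: `Clc1ccc([C:9]#[N+:2][S-:7])cc1.O=C[CH:6]=[CH2:3]>>O=C[C@H:6]1[S:7][N:2]=[C:9](c2ccc(Cl)cc2)[CH2:3]1`. As drawn, from left to right, this step is a 1,3-dipolar cycloaddition of a nitrile sulfide to an alkene. What stands on the left? You have two molecules. The nitrile sulfide `[S-:7][N+:2]#[C:9]c1ccc(Cl)cc1` has a chain of three atoms, C9, N2 and S7, with a formal positive charge on N2 and a formal negative charge on S7. A para-chlorophenyl group stands on C9. The alkene `[CH2:3]=[CH:6]C=O` has its double bond between C6 and C3; C6 carries an aldehyde group, and C3 is a methylene end. What stands on the right? You have one molecule, `O=C[C@@H:6]1[CH2:3][C:9](c2ccc(Cl)cc2)=[N:2][S:7]1`, a five-membered ring of one sulfur, one nitrogen and three carbons, with no formal charges. Which end meets which? S7 meets the carbon that bears the aldehyde group, and C9, with its aryl group, meets the methylene end. Is any bond gone? None breaks outright. C3-C6 drops to a single bond. C9-N2 is drawn triple on the left and double on the right. C6 is a stereocentre in the product, drawn as one of its two mirror forms. Both reaction energies are taken between the separate, relaxed molecules of the two sides, the reactant side's energy being taken off the product side's; the class is one in which two molecules become one; the geometries, the harmonic frequencies and the energies all come from one level, B3LYP-D3(BJ)/def2-SVP in the gas phase. The correction of this step is +3.6 kcal/mol: its reaction energy is -43.7 kcal/mol in electronic energy and -40.1 kcal/mol with zero-point energy. The correction is a change in zero-point energy, the energy that every vibration keeps even at absolute zero: one molecule made from two has more vibrations than the two had together. Over all 22,029 computed steps in which two molecules become one, whatever their class, none larger than 28 non-hydrogen atoms, the corrections have their median at +4.5 kcal/mol; +3.4 kcal/mol to +5.6 kcal/mol holds four in five; a step of an unknown class can go by this: add 4.5 kcal/mol to its electronic reaction energy, give or take 1.1 kcal/mol. That margin comes from the classes counted, most of them cycloadditions, and holds less often outside them. For the 792 steps counted in this class alone the correction has a median of +3.8 kcal/mol and spans +3.3 kcal/mol to +4.6 kcal/mol in four cases of five; this step's own correction lies inside that range. On a further step of the class the estimate of the reaction energy with zero-point energy is its electronic reaction energy plus 3.8 kcal/mol, give or take 0.8 kcal/mol (how far that range reaches from its median); it is the correction's spread that the margin measures: how accurate the reaction energy is at this level is another matter. On this step the coarser rule gives -39.2 kcal/mol against -40.1 kcal/mol computed: 0.9 kcal/mol apart, inside the coarser rule's margin of 1.1 kcal/mol. With the class's median instead, -43.7 kcal/mol plus 3.8 kcal/mol makes -39.9 kcal/mol, 0.2 kcal/mol away from the computed -40.1 kcal/mol, inside the class's margin of 0.8 kcal/mol; here the class's rule comes nearer. On the same geometries the more reliable ωB97M-V/def2-TZVP gives this step an electronic reaction energy of -51.6 kcal/mol.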